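`COC(=O)[N-:8][N+:6](C)=[CH2:9].O=C[CH:2]=[CH2:7]`

Both reactions start from the same molecule, `[CH2:9]=[N+:6](C)[N-:8]C(=O)OC`, in which N8 bears the methoxycarbonyl group, N6 bears a methyl group and C9 is a methylene end. Its partner is an alkene with a methylene end, C7, and a substituted carbon, C2: `[CH2:7]=[CH:2]C=O` in the formyl member and `[CH2:7]=[CH:2]C` in the methyl member. The group on C2 is the one thing changed, a formyl group in one reaction and a methyl group in the other. That group sits directly on a reacting atom: C2 gains a bond to N8, while C7, next to it, gains a bond to C9. In the same step C9-C7 and N8-C2 form, while C9-N6 and C7-C2 each drop to a single bond. The products are `COC(=O)[N:8]1[C@@H:2](C=O)[CH2:7][CH2:9][N:6]1C` and `COC(=O)[N:8]1[C@H:2](C)[CH2:7][CH2:9][N:6]1C`, each with the group still on C2.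

What does the group on C2 do to the barrier? The forecaster reasoned that the formyl group would lower the empty orbital of the alkene and strengthen its interaction with the filled orbital of the dipole. The forecaster expected the methyl group to raise that orbital and to offer no stabilizing conjugation. The forecaster concluded that the formyl member would have the lower barrier, and it guessed a size for the gap.

What follows is electronic energy at ωB97M-V/def2-TZVP on geometries from B3LYP-D3(BJ)/def2-SVP in the gas phase wherever nothing else is named, with each barrier counted from the separated molecules. The blind forecast that the formyl member would have the lower barrier holds: the barrier in electronic energy above the separated molecules at ωB97M-V/def2-TZVP//B3LYP-D3(BJ)/def2-SVP in the gas phase for the methyl member, 4.8 kcal/mol, is higher than that for the formyl member, 1.8 kcal/mol. In the calculation, the barrier in electronic energy above the separated molecules at ωB97M-V/def2-TZVP//B3LYP-D3(BJ)/def2-SVP in the gas phase of the formyl member lies 3.0 kcal/mol below that of the methyl member. On the size of the effect, the blind forecast of 6.0 kcal/mol for the gap by which the formyl member would lie below the other, both barriers taken in electronic energy above the separated molecules at ωB97M-V/def2-TZVP//B3LYP-D3(BJ)/def2-SVP in the gas phase, came out 3.0 kcal/mol too large.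

The transition states are the place to look next. The calculation has the formyl member exo and s-cis, the methyl member exo. Bond orders are Wiberg bond orders in the IAO basis and charges are IAO charges, at B3LYP-D3(BJ)/def2-SVP. The transition state is early in both members.

The changed group stands on C2. The bond to ask about next is N8-C2. The share of its change in bond order that N8-C2 has made at the transition state of the methyl member, 25%, is larger than that at the transition state of the formyl member, 19%. Within the formyl member, at the transition state of the formyl member, N8-C2 is less advanced than C9-C7. Turning to the bond between the two methylene ends, the two members are about the same in the share of its change in bond order that C9-C7 has made and the charge on C9, all at the transition state. The step ends at the products, where the reaction energy in electronic energy between the separate, relaxed molecules of the two sides at ωB97M-V/def2-TZVP//B3LYP-D3(BJ)/def2-SVP in the gas phase for the methyl member, -52.6 kcal/mol, is lower than that for the formyl member, -51.2 kcal/mol.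

The charges come next, starting at the carbon that holds the changed group. The charge on C2 at the transition state of the methyl member, -0.06 e, is more positive than that at the transition state of the formyl member, -0.16 e. The atom N8, which meets C2, carries -0.31 e on N8 at the transition state of the formyl member, beside -0.33 e on N8 at the transition state of the methyl member. At C7, next to the changed group, the charge on C7 at the transition state of the methyl member, -0.33 e, is more negative than that at the transition state of the formyl member, -0.28 e.

Does the charge on C7 at the transition state go along with the barrier in this pair?

In this pair the lower barrier in electronic energy above the separated molecules at ωB97M-V/def2-TZVP//B3LYP-D3(BJ)/def2-SVP in the gas phase goes with the less negative charge on C7 at the transition state.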